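`COC1(OC)C[C:10]([C:2](=[O:5])[O-:6])([N+:4](=[O:7])[O-:3])C1`

Let us start with what is on the board. The skeleton is a four-membered carbon ring. C10 bears no hydrogen: it joins two ring methylene groups, the carboxylate carbon C2 and the nitro nitrogen N4. C2 holds O5 and O6, and N4 holds O3 and O7. The ring carbon opposite C10 carries two methoxy groups. Here is the step as drawn: `COC1(OC)C[C:10]([C:2](=[O:5])[O-:6])([N+:4](=[O:7])[O-:3])C1>>COC1(OC)C[C:10](=[N+:4]([O-:7])[O-:3])C1.[C:2](=[O:5])=[O:6]`.

The step drawn here, read from left to right, is a loss of carbon dioxide from a nitroacetate anion.

Reading across the arrow, C2-C10 breaks, and C2 leaves with O5 and O6 as carbon dioxide. O6-C2 rises to a double bond. On the other side, C10-N4 rises to a double bond and N4-O7 drops to a single bond.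

What should this cost? One would expect the electron pair left on C10 to pass straight into the nitro group. That should share the negative charge between O3 and O7. The forecaster reasoned that this delocalised product would make the loss feasible. It thought that the carboxylate would give up its own delocalisation. It also expected a penalty from placing an exocyclic double bond on the ring. The forecaster concluded that a barrier would remain and that the step would release electronic energy.

Now we want a height for the climb, and we begin with our terms: energies are given in electronic energy at ωB97M-V/def2-TZVP//B3LYP-D3(BJ)/ma-def2-SVP (with p functions on hydrogen) in a conductor-like polarizable continuum model of water and a barrier is counted from the reactant at its lowest located minimum, unless something else is named; the geometries were optimised in that medium too. The calculation finds a 19.5 kcal/mol barrier at ωB97M-V/def2-TZVP//B3LYP-D3(BJ)/ma-def2-SVP (with p functions on hydrogen) in a conductor-like polarizable continuum model of water, in electronic energy, above the reactant at its lowest located minimum.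

The blind forecast of 21.0 kcal/mol for the barrier in electronic energy above the reactant at its lowest located minimum at ωB97M-V/def2-TZVP//B3LYP-D3(BJ)/ma-def2-SVP (with p functions on hydrogen) in a conductor-like polarizable continuum model of water came out 1.5 kcal/mol too high, which counts as a hit.

Let us leave the geometries where they stand and look at the climb once more. The barrier in electronic energy above the reactant at its lowest located minimum in a conductor-like polarizable continuum model of water, always with the saddle point and the minima on both sides as optimised at B3LYP-D3(BJ)/ma-def2-SVP (with p functions on hydrogen), comes to 15.4 kcal/mol at B3LYP-D3(BJ)/ma-def2-SVP (with p functions on hydrogen), 13.5 kcal/mol at B3LYP-D3(BJ)/def2-TZVP, 17.7 kcal/mol at M06-2X/def2-TZVP and 19.5 kcal/mol at ωB97M-V/def2-TZVP.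

Next we can compare the gas phase with three continuum media on those same geometries. For the first medium, going from the gas phase to a conductor-like polarizable continuum model of dichloromethane at B3LYP-D3(BJ)/ma-def2-SVP (with p functions on hydrogen), both on the geometries optimised in a conductor-like polarizable continuum model of water, in electronic energy, raises the barrier, counted from the reactant at its lowest located minimum, by 3.8 kcal/mol. For the second, going from the gas phase to a conductor-like polarizable continuum model of acetonitrile at B3LYP-D3(BJ)/ma-def2-SVP (with p functions on hydrogen), both on the geometries optimised in a conductor-like polarizable continuum model of water, in electronic energy, raises the barrier, counted from the reactant at its lowest located minimum, by 4.2 kcal/mol. For the third, going from the gas phase to a conductor-like polarizable continuum model of water at B3LYP-D3(BJ)/ma-def2-SVP (with p functions on hydrogen), both on the geometries optimised in a conductor-like polarizable continuum model of water, in electronic energy, raises the barrier, counted from the reactant at its lowest located minimum, by 4.2 kcal/mol.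

Where does the step lead? We have one molecule on the left of the arrow and two on the right.

The path ends at a reaction energy of 13.3 kcal/mol at ωB97M-V/def2-TZVP//B3LYP-D3(BJ)/ma-def2-SVP (with p functions on hydrogen) in a conductor-like polarizable continuum model of water, in electronic energy, between the minima at the two ends of the path.

The geometry's own level gives a reaction energy of 10.9 kcal/mol at B3LYP-D3(BJ)/ma-def2-SVP (with p functions on hydrogen) in a conductor-like polarizable continuum model of water, in electronic energy, between the minima at the two ends of the path.

The calculation also yields a reaction energy of 17.6 kcal/mol at ωB97M-V/def2-TZVP//B3LYP-D3(BJ)/ma-def2-SVP (with p functions on hydrogen) in a conductor-like polarizable continuum model of water, in electronic energy, between the separate, relaxed molecules of the two sides.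

The blind forecast of -5.0 kcal/mol for the reaction energy in electronic energy between the separate, relaxed molecules of the two sides at ωB97M-V/def2-TZVP//B3LYP-D3(BJ)/ma-def2-SVP (with p functions on hydrogen) in a conductor-like polarizable continuum model of water came out 22.6 kcal/mol too low.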